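How high is the barrier of this step, and how far does the number differ from one level of theory to the next?

Let us begin with the step as drawn: `O[CH:3]=[CH2:7].C[CH:2]1[NH:4][CH:1]1N>>C[CH:2]([CH:3](O)[CH3:7])/[N:4]=[CH:1]/N`. On the left stand two molecules. In one of them, the hydroxyl group sits on C3, and C7 is the bare methylene end of the double bond. The other molecule holds a three-membered ring of C1, C2 and N4. C2 carries a methyl group, C1 carries an amino group, and N4 carries H4.

Now compare the right side. The ring is gone, C3 is bonded to C2, and C7 has become a methyl end. Two bonds must form, C7-H4 and C3-C2, and two must break, N4-H4 and C2-C1. C1-N4 rises to a double bond, and C3-C7 drops to a single bond. At the saddle point, the reacting atoms form a ring of six atoms.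

The saddle point and the minima on both sides were optimised at B3LYP-D3(BJ)/def2-SVP, and every other level is a single point on those geometries. That leaves two questions. How high is the saddle point at the geometry's own level? And what does each of the other levels give?

What follows is electronic energy at B3LYP-D3(BJ)/def2-SVP in the gas phase wherever nothing else is named, with each barrier counted from the separated molecules. For this step, the calculation gives a barrier in electronic energy above the separated molecules at B3LYP-D3(BJ)/def2-SVP in the gas phase that comes to 41.0 kcal/mol.

Take B3LYP/def2-SVP next. Here we arrive at a barrier in electronic energy above the separated molecules at B3LYP/def2-SVP//B3LYP-D3(BJ)/def2-SVP in the gas phase that comes to 46.6 kcal/mol. Going from B3LYP-D3(BJ)/def2-SVP to B3LYP/def2-SVP//B3LYP-D3(BJ)/def2-SVP, in electronic energy in the gas phase, raises the barrier, counted from the separated molecules, by 5.6 kcal/mol.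

Two levels remain, each with another functional and another basis set. What does M06-2X/def2-TZVP give? The answer is a barrier in electronic energy above the separated molecules at M06-2X/def2-TZVP//B3LYP-D3(BJ)/def2-SVP in the gas phase that comes to 53.6 kcal/mol. Going from B3LYP-D3(BJ)/def2-SVP to M06-2X/def2-TZVP//B3LYP-D3(BJ)/def2-SVP, in electronic energy in the gas phase, raises the barrier, counted from the separated molecules, by 12.7 kcal/mol.

The last one to look at is ωB97M-V/def2-TZVP, and with it we reach a barrier in electronic energy above the separated molecules at ωB97M-V/def2-TZVP//B3LYP-D3(BJ)/def2-SVP in the gas phase that comes to 54.3 kcal/mol. Going from B3LYP-D3(BJ)/def2-SVP to ωB97M-V/def2-TZVP//B3LYP-D3(BJ)/def2-SVP, in electronic energy in the gas phase, raises the barrier, counted from the separated molecules, by 13.4 kcal/mol.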